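What sits on the reacting atoms in `CC[S+:9]([CH2:7][CH3:4])[CH-:5]c1cccc(C#N)c1>>[CH2:4]=[CH2:7].CC[S:9][CH2:5]c1cccc(C#N)c1`? S9 carries a formal positive charge and three carbon partners: C5, C7 and the methylene carbon of a further ethyl group. C5 carries a formal negative charge, one hydrogen and a benzene ring with a cyano group meta to C5. C7 is a methylene carbon between S9 and C4, and C4 is a methyl carbon, with H4 among its three hydrogens.

The step drawn here, read from left to right, is an alpha',beta elimination of a free sulfonium ylide over five centres, the ylide carbon taking the beta hydrogen, giving an alkene and a sulfide.

Which bonds change between these atoms? H4 passes from C4 to C5. H4-C4 breaks, H4-C5 forms, C7-S9 breaks, and C4-C7 rises to a double bond.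

What does each atom become in the products? C4 and C7 are the two methylene ends of ethene. S9 is the sulfur of a neutral sulfide, with the ethyl group and C5 as its two carbon partners. C5 is a neutral benzylic methylene carbon, and H4 is one of its two hydrogens.

One level serves throughout, B3LYP-D3(BJ)/def2-SVP, and the energies are electronic; barriers are heights above the reactant at its lowest located minimum; a solvent model enters by single points alone, on the geometries optimised in the gas phase.

This step has a barrier of 15.0 kcal/mol in the gas phase and one of 17.6 kcal/mol in a conductor-like polarizable continuum model of acetonitrile, and the shift is +2.6 kcal/mol.

Across the 62 steps counted in this class, the barrier shifts by a median of +1.2 kcal/mol, in eight of ten steps by +0.3 kcal/mol to +2.2 kcal/mol; this step, itself not counted, lies above that span.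

As for a further step of this class, the class's rule gives that step's barrier in the conductor-like model of acetonitrile as the one in the gas phase plus 1.2 kcal/mol, plus or minus 1.0 kcal/mol, the span's greatest distance from the median; what the margin covers is the shift's spread among the counted steps, not a model's error; more than half of the median shift is margin here (1.0 kcal/mol of 1.2 kcal/mol): the direction carries to a further step, the size much less so.

With this step's own numbers the rule reads 15.0 kcal/mol plus 1.2 kcal/mol, or 16.2 kcal/mol, and the calculation in the conductor-like model of acetonitrile has 17.6 kcal/mol; the two lie 1.4 kcal/mol apart, outside the margin; had nothing been added, 2.6 kcal/mol would lie between the two. With the geometries unchanged, a better level, ωB97M-V/def2-TZVP, gives this step a gas-phase barrier of 24.6 kcal/mol.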